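`CC[N:8]=[N+:3]=[N-:7].C[C:1](C=O)=[CH2:5]`

Which computed quantity goes along with the height of the barrier when ethyl azide adds across six alkenes that differ in one group on C1?

Every alkene has a methylene end, C5, that carries only hydrogens, and a substituted carbon, C1, that carries a methyl group and the group that varies. The azide `CC[N:8]=[N+:3]=[N-:7]` has its ethyl group on N8, the central nitrogen N3 next to it, and a terminal nitrogen, N7, with no substituent. The formyl member shows the reaction as drawn: `CC[N:8]=[N+:3]=[N-:7].C[C:1](C=O)=[CH2:5]>>CC[N:8]1[N:3]=[N:7][C@@:1](C)(C=O)[CH2:5]1`. Two bonds form in all six members: N8-C5 joins the ethyl-bearing nitrogen to the methylene end, and N7-C1 joins the terminal nitrogen to the substituted carbon. The alkene bond C5-C1 drops to a single bond, and N8-N3 drops to a single bond as well. At the transition state a ring of five atoms holds N8, N3, N7, C1 and C5. In the product, here `CC[N:8]1[CH2:5][C@:1](C)(C=O)[N:7]=[N:3]1`, C1 is bonded to N7, C5, the methyl group and the varied group.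

The varied group sits directly on C1, the alkene carbon that takes N7, and C5 and the azide are alike in all six. By the atom that ties the group to C1, the members fall into two sets. Three attach through carbon: the formyl group through its carbonyl carbon, the cyclopropyl group in `C=C(C)C1CC1` through a carbon of its three-membered ring, and the methoxymethyl group in `C=C(C)COC` through a methylene carbon that carries the oxygen. Three attach through another element: the acetamido group in `C=C(C)NC(C)=O` through a nitrogen that also carries an acyl group, the methylsulfonyl group in `C=C(C)S(C)(=O)=O` through a sulfur that also carries two oxygens and a methyl group, and the ethoxy group in `C=C(C)OCC` through an oxygen that also carries an ethyl chain.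

The forecaster reasoned that C5 would push electron density toward the internal nitrogen, and that C1 would build up positive character. It reasoned that a pi donor on C1 should therefore give the lowest barrier. The forecaster expected that the ethoxy group would come lowest as the cleanest strong donor. The forecaster thought that the acetamido group would come next, with its donation through nitrogen tempered by the acyl group. The forecaster judged that the formyl group would stand behind these two, since it would lower the alkene's empty orbital and still accelerate the addition. The forecaster argued that the methylsulfonyl group would come after it as a weaker acceptor with no real conjugation. The forecaster expected that the cyclopropyl group would come next with mild donation through its bent bonds, and that the methoxymethyl group would stand highest with neither donation nor acceptance at C1.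

Energies enter now, and energies are given in electronic energy at ωB97M-V/def2-TZVP//B3LYP-D3(BJ)/def2-SVP in the gas phase and a barrier is counted from the complex of the two partners, unless something else is named. The blind forecast that the barriers would rise in the order the ethoxy member, the acetamido member, the formyl member, the methylsulfonyl member, the cyclopropyl member and the methoxymethyl member does not hold: in rising order of the barrier in electronic energy above the complex of the two partners at ωB97M-V/def2-TZVP//B3LYP-D3(BJ)/def2-SVP in the gas phase: the formyl member, 18.6 kcal/mol; the methylsulfonyl member, 20.2 kcal/mol; the methoxymethyl member, 23.5 kcal/mol; the cyclopropyl member, 25.4 kcal/mol; the acetamido member, 27.4 kcal/mol, and the ethoxy member, 27.4 kcal/mol, about the same. The six members span a range of 8.8 kcal/mol between the lowest and the highest value of the barrier in electronic energy above the complex of the two partners at ωB97M-V/def2-TZVP//B3LYP-D3(BJ)/def2-SVP in the gas phase in the series.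

How long is N7-C1 at the transition state, member by member? In rising order of the length of N7-C1 at the transition state: the cyclopropyl member, 2.18 Å, and the methoxymethyl member, 2.18 Å, about the same; the acetamido member, 2.22 Å, and the ethoxy member, 2.23 Å, and the methylsulfonyl member, 2.24 Å, about the same; the formyl member, 2.33 Å. Does this distance go along with the barrier? Among the six members, in seven of the eleven pairs that differ in both, the lower barrier in electronic energy above the complex of the two partners at ωB97M-V/def2-TZVP//B3LYP-D3(BJ)/def2-SVP in the gas phase goes with the longer N7-C1 distance at the transition state, in the other four with the shorter: the two do not go one way together; in three further pairs the barrier differs though that distance does not.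

The two new bonds of each member now stand side by side. Among the groups attached through carbon, N7-C1 at the transition state of the formyl member, 2.33 Å, is longer than N8-C5, 2.01 Å, and N7-C1 at the transition state of the cyclopropyl member, 2.18 Å, is longer than N8-C5, 2.14 Å. In the same set, N8-C5 at the transition state of the methoxymethyl member, 2.15 Å, and N7-C1, 2.18 Å, are about the same. Among the groups attached through another element, N7-C1 at the transition state of the acetamido member, 2.22 Å, is longer than N8-C5, 2.09 Å, and N8-C5 at the transition state of the methylsulfonyl member, 2.08 Å, is shorter than N7-C1, 2.24 Å. The last of that set gives this: N8-C5 at the transition state of the ethoxy member, 2.12 Å, is shorter than N7-C1, 2.23 Å.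

Bond orders and charges enter now: charges are IAO charges and bond orders are Wiberg bond orders in the IAO basis, at B3LYP-D3(BJ)/def2-SVP. The transition state is early in all six members. N8-C5 stands at 43% of its change in bond order at the transition state of the formyl member, and N7-C1 stands at 27% of its change in bond order. N8-C5 stands at 34% of its change in bond order at the transition state of the methoxymethyl member, and N7-C1 stands at 34% of its change in bond order. At the transition state of the ethoxy member, N8-C5 and N7-C1 are about equally far along, and N8-C5 and N7-C1 are about equally far along at the transition state of the acetamido member.

The terminal nitrogen of the azide comes next. In rising order of the charge on N7 at the transition state: the acetamido member, -0.22 e, and the ethoxy member, -0.22 e, about the same; the cyclopropyl member, -0.19 e, and the methoxymethyl member, -0.19 e, and the methylsulfonyl member, -0.19 e, about the same; the formyl member, -0.15 e.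

The remaining quantity is the charge on C1, the carbon that bears the varied group. The calculation finds a charge of -0.07 e on C1 at the transition state of the formyl member and a charge of 0.09 e on C1 at the transition state of the acetamido member. Next stand a charge of 0.02 e on C1 at the transition state of the cyclopropyl member and a charge of 0.00 e on C1 at the transition state of the methoxymethyl member. The two remaining members carry a charge of -0.23 e on C1 at the transition state of the methylsulfonyl member and a charge of 0.20 e on C1 at the transition state of the ethoxy member. Does the charge on C1 go along with the barrier? Among the six members, in twelve of the thirteen pairs that differ in both, the lower barrier in electronic energy above the complex of the two partners at ωB97M-V/def2-TZVP//B3LYP-D3(BJ)/def2-SVP in the gas phase goes with the more negative charge on C1 at the transition state, in the other one with the more positive; in one further pair the barrier differs though that charge does not.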